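Read the groups at the reacting atoms off the drawing `[CH2:2]=[O+:1][O-:5].CCCC[OH:8]>>CCCC[O:8][CH2:2][O:1][OH:5]`: C2 carries two hydrogens, and O8 carries a butyl chain and H8. As drawn, from left to right, this step is an addition of the O-H bond of a single water or alcohol molecule across a carbonyl oxide, computed in the gas phase. The carbonyl oxide here is `[CH2:2]=[O+:1][O-:5]`, a chain of three heavy atoms with C2 double-bonded to O1 and with O5 joined to O1. O1 bears the positive formal charge and O5 the negative one. The alcohol is `CCCC[OH:8]`, butanol, with O8 on the end carbon of the chain. The product side holds a single molecule, `CCCC[O:8][CH2:2][O:1][OH:5]`, with no formal charges: the butyl chain sits on O8, O8 on C2, C2 on O1, O1 on O5, and O5 ends in H8. C2-O8 and O5-H8 are the two new bonds, and O8-H8 breaks. H8 passes from O8 to O5. C2-O1 drops to a single bond.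

Both levels are run on one set of geometries, from B3LYP-D3(BJ)/def2-SVP; reaction energies are differences between the separate, relaxed molecules of the two sides; the energies are electronic, in the gas phase. At B3LYP-D3(BJ)/def2-SVP this step's reaction energy is -55.0 kcal/mol; at B3LYP-D3(BJ)/def2-TZVP it is -49.5 kcal/mol; the shift is +5.5 kcal/mol. Within the class, over 95 counted steps, the shift has its median at +8.8 kcal/mol; +6.6 kcal/mol to +10.3 kcal/mol holds eight of ten; this step is among those counted and lies under that span. Given a further step of the class, the class's rule gives its reaction energy at B3LYP-D3(BJ)/def2-TZVP as the one at B3LYP-D3(BJ)/def2-SVP plus 8.8 kcal/mol; the margin is 2.2 kcal/mol, that span's farthest reach from its median; the margin is on the shift between the two levels alone, not on how accurate either level is. For this step the rule yields -55.0 kcal/mol plus 8.8 kcal/mol, that is -46.2 kcal/mol, against -49.5 kcal/mol at B3LYP-D3(BJ)/def2-TZVP; the difference, 3.3 kcal/mol, is outside the margin.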